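The case pairs two reactions, the 4-acetylphenyl member, `CC(=O)c1ccc([C:8](=O)[O:7]/[CH:9]=[CH:4]\[C:5](C)=[O:2])cc1>>CC(=O)c1ccc([C:8](=O)[O:2]/[C:5](C)=[CH:4]\[CH:9]=[O:7])cc1`, and the cyclopentyl member, `C[C:5](=[O:2])/[CH:4]=[CH:9]\[O:7][C:8](=O)C1CCCC1>>C/[C:5]([O:2][C:8](=O)C1CCCC1)=[CH:4]/[CH:9]=[O:7]`. Taken from left to right as drawn, each of the two reactions is a 1,5-shift of an acyl group between the two oxygens of an enol ester of a 1,3-dicarbonyl compound.

Both reactions share one frame: the chain O2, C5, C4, C9, O7, with a methyl group on C5, and the acyl carbon C8, which keeps its own carbonyl oxygen on both sides. On the left-hand side of each reaction stands an enol ester bearing a methyl ketone: the acyl group is on O7, at one end of the chain, and O2 is the ketone oxygen at the other end. On the right-hand side stands an enol ester bearing an aldehyde: the acyl group is on O2, and O7 is the aldehyde oxygen. In both members the O2-C8 bond forms and the O7-C8 bond breaks. C5-C4 and C9-O7 each rise to a double bond, while O2-C5 and C4-C9 each drop to a single bond.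

The one group that is changed is the group on C8: a benzene ring with an acetyl substituent in the 4-acetylphenyl member, a ring of five saturated carbons in the cyclopentyl member. On each side of each reaction this group sits directly on C8, an atom whose bonds change, attached through one ring carbon. The acetyl substituent of the 4-acetylphenyl member lies further off, para to that ring carbon.

Structures are not part of the comparison: reactants and products are those of B3LYP-D3(BJ)/def2-SVP, and so are the harmonic frequencies; for both members the reaction energy is taken between the reactant and the product, each at its lowest located minimum, right-hand side less left-hand side; the level B3LYP-D3(BJ)/def2-SVP and the gas phase are common to the four reaction energies; two reaction energies within 1.0 kcal/mol of each other are too close to call; otherwise the more negative one is named as the lower; free energy is meant at 298.15 K, with each molecule as an ideal gas at 1 atm. In electronic energy the 4-acetylphenyl member shows a reaction energy of 3.5 kcal/mol, the cyclopentyl member one of 3.0 kcal/mol: too close to call, the difference being 0.5 kcal/mol. The 4-acetylphenyl member's reaction energy in free energy amounts to 3.5 kcal/mol, the cyclopentyl member's to 2.2 kcal/mol; the difference comes to 1.3 kcal/mol, and the lower value belongs to the cyclopentyl member. On paper, the cyclopentyl member's reaction forwards and the 4-acetylphenyl member's backwards add up to an exchange, whose energy is the cyclopentyl member's reaction energy less the 4-acetylphenyl member's. From electronic energy to free energy, 0.0 kcal/mol is the shift of the 4-acetylphenyl member's reaction energy and -0.8 kcal/mol that of the cyclopentyl member's; the difference between the two changes by 0.8 kcal/mol, from -0.5 kcal/mol to -1.3 kcal/mol. Within the class (294 counted pairs from 224 reactions), a pair's difference changes by a median of 0.4 kcal/mol, against 0.4 kcal/mol for a reaction energy alone, both as sizes; in eight pairs out of ten the change is 0.8 kcal/mol or less; of 76 pairs with a lower member in electronic energy, that member is still the lower in free energy in 54, the other one in none, and the call is too close in 22; the pairs counted for the class include this pair. Given a further pair from this class, take the difference as it stands in electronic energy and use that value in free energy: eight pairs out of ten stay within 0.8 kcal/mol; the ranking is kept in 54 of 76 ranked pairs; single reaction energies are shifted no more than differences in this class: 0.4 kcal/mol against 0.4 kcal/mol in the median; whether the harmonic treatment is right in itself, these counts do not say. The rule, applied to this pair, misses by 0.8 kcal/mol, within the 0.8 kcal/mol allowed; and a ranking is possible in free energy (the cyclopentyl member lower) but not in electronic energy.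

How often such an estimate holds was counted on some computed cases of the class; for further cases it may hold less often.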